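Before anything else, one has to know what is drawn: `Oc1c(O)c(-c2cc[c:8]([O-:6])cc2)c2c(c1Cl)CCNCC2.[CH3:1][Br:5]>>Oc1c(O)c(-c2cc[c:8]([O:6][CH3:1])cc2)c2c(c1Cl)CCNCC2.[Br-:5]`. The forecaster pictured a single backside attack of O6 on C1 with bromide leaving. It reasoned that the charged oxygen would hold the bromomethane in a well-stabilised adduct. It argued that this binding would have to be climbed back before the transition state could be reached.

But how willing is the oxygen to attack? The forecaster reasoned that the charge on O6 would spread into the attached ring. It expected part of that spreading to be given up as the oxygen commits to the new bond, so it expected a real barrier. It thought that a good leaving group and a clearly exothermic step should keep that barrier in check.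

And what about the geometry? The forecaster argued that the exothermic character would favour a somewhat early transition state, and it reasoned that the weakly basic oxygen would push it later. It expected C1-Br5 to be stretched beyond its normal length and O6-C1 to stay well above its final length.

What can be read off the drawing without any reasoning? O6 is bonded to C8 of a ring that carries a second ring with two hydroxyl groups and a chlorine. A ring of seven atoms with one nitrogen is fused to that second ring. As drawn, O6-C1 forms and C1-Br5 breaks. The step drawn here, read from left to right, is a displacement of halide from an alkyl halide by an aryloxide.

What kind of numbers can answer the questions raised? Throughout, energies are given in electronic energy from OrbMol v2 in the gas phase and a barrier is counted from the complex of the two partners, unless something else is named. No DFT was run here: OrbMol v2 is a neural network potential fitted to ωB97M-V/def2-TZVPD data; only one starting conformer was followed.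

How high is the step? The climb comes to an 11.7 kcal/mol barrier. The blind forecast of 11.0 kcal/mol for the barrier proved 0.7 kcal/mol too low, which counts as a hit.

What has to be known next is the shape of the saddle point. Its three reacting atoms form an angle O6-C1-Br5 of 177° at the transition state. To ask how far the bonds have changed, one needs a scale: the charges are GFN2-xTB charges and the bond orders are of Wiberg's kind from GFN2-xTB, on the potential's geometries. The calculation has a bond order of 0.35 for O6-C1 at the transition state beside a bond order of 0.57 for C1-Br5 and a bond order of 1.34 for O6-C8.

Where has the charge gone? The substrate has given up charge at the transition state, and the bromomethane has taken up charge at the transition state.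

That leaves the distances. How long is the new bond? The optimised structures have O6-C1 at 1.43 Å at the product end of the path and O6-C1 at 2.02 Å at the transition state. The forecast of 2.03 Å for O6-C1 proved 0.01 Å too long, which counts as a hit.

And the bond that breaks? Here the calculation has C1-Br5 at 1.96 Å at the reactant end of the path and C1-Br5 at 2.35 Å at the transition state. The forecast of 2.31 Å for C1-Br5 proved 0.04 Å too short, which counts as a hit.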